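Note to self, groups first, reading them off `C[C:7]#[N+:4][C-:5](c1ccc(C(F)(F)F)cc1)[CH:2]=[CH2:9]>>C[C:7]1=[N:4][C:5](c2ccc(C(F)(F)F)cc2)=[CH:2][CH2:9]1`: C7 carries a methyl group, C5 carries a phenyl ring with a trifluoromethyl group para to the point of attachment, and C9 is the methylene end of a vinyl group whose other carbon, C2, is attached to C5.

The step drawn here, read from left to right, is a 1,5-electrocyclisation of a C-vinyl nitrile ylide.

Left side, `[CH2:9]=[CH:2][C-:5]([N+:4]#[C:7]C)c1ccc(C(F)(F)F)cc1`: an open-chain molecule with C7 triple-bonded to N4 and N4 singly bonded to C5. The formal charges stand on neighbouring atoms, plus on N4 and minus on C5. C2 is double-bonded to C9 and singly bonded to C5; it bears one hydrogen, and C9 bears two. Right side, `C[C:7]1=[N:4][C:5](c2ccc(C(F)(F)F)cc2)=[CH:2][CH2:9]1`: a neutral molecule with a five-membered ring that contains one nitrogen. Going round that ring from the methyl-bearing carbon, the atoms run C7, N4, C5, C2, C9 and back to C7. The one new bond is C7-C9, a single bond between the carbon of the former triple bond and the methylene end of the vinyl group, and it closes the ring. No bond breaks outright. C2-C9 drops to a single bond, and C5-C2 rises to a double bond. C7-N4 is triple on the left and double on the right. On the right, C7 has three partners, namely N4, C9 and the methyl carbon, and C9 has C2 and C7 as its carbon partners.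

Electronic energies in the gas phase are used throughout; a reaction energy is the difference between the reactant and the product, each at its lowest located minimum; the geometries come from B3LYP-D3(BJ)/def2-SVP and stay the same at both levels.

This step's reaction energy reads -42.7 kcal/mol at B3LYP-D3(BJ)/def2-SVP and -52.1 kcal/mol at ωB97M-V/def2-TZVP; the shift is -9.4 kcal/mol.

Among the 99 steps counted for this class, the shift has its median at -8.9 kcal/mol; -9.8 kcal/mol to -7.5 kcal/mol holds eight of ten; among those counted, this step lies inside that span.

As to a further step of the class, the class's rule gives that step's reaction energy at ωB97M-V/def2-TZVP as the one at B3LYP-D3(BJ)/def2-SVP less 8.9 kcal/mol, allowing 1.4 kcal/mol, as far as that span reaches from the median; that margin is on the change of level alone.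

Worked on this step, -42.7 kcal/mol less 8.9 kcal/mol makes -51.6 kcal/mol, against -52.1 kcal/mol at ωB97M-V/def2-TZVP, a gap of 0.5 kcal/mol, inside the margin.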